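Student: What has to happen for `CS[C:9](=[S:7])[O:8][c:3]1ccc(C(C)=O)cc1>>CS[C:9]([S:7][c:3]1ccc(C(C)=O)cc1)=[O:8]` to go, and how high does the path climb?

Tutor: C3-S7 has to form and C3-O8 has to break. Start by reading the drawing around those atoms. C3 is a carbon of the six-membered benzene ring, and the acetyl group stands on the ring carbon opposite C3. In the reactant, O8 links C3 to C9, and C9 carries a double bond to S7 and a methylthio group. In the product, S7 links C3 to C9, and C9 carries a double bond to O8 and that same methylthio group. So the ring carbon trades one neighbour for another, and the two heteroatoms on C9 swap roles: O8-C9 rises to a double bond, and C9-S7 drops to a single bond. As drawn, from left to right, this step is a 1,3 shift of an aryl group from oxygen to sulfur in O-aryl thiono compounds.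

By bond order is meant the Wiberg bond order in the IAO basis, by charge the IAO charge, at B3LYP-D3(BJ)/def2-SVP.

That leaves several open questions. Does the path pass through an intermediate, or does it run in one go? How long are the bonds at C3 at the saddle point? How far has each one changed, and where does that point lie between reactant and product? What happens to the charges on O8 and S7?

Take the path itself: the path has a single stage. Its saddle point shows lengths of 2.28 Å for C3-S7 and 1.84 Å for C3-O8 at the transition state. For comparison, the ends of the path have C3-O8 measuring 1.39 Å at the reactant end of the path and C3-S7 measuring 1.78 Å at the product end of the path.

The saddle point also carries a bond order of 0.54 for C3-S7 at the transition state and a bond order of 0.44 for C3-O8. Counted against the two ends, C3-S7 stands at 53% of its change in bond order, and C3-O8 stands at 53% of its change in bond order. Around C9, the saddle point has a bond order of 1.42 for O8-C9 and a bond order of 1.32 for C9-S7. The calculation assigns this structure a synchronicity of 0.99 at the transition state. As for its place between reactant and product, the transition state is central.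

Now the charges. For the oxygen, the calculation sets -0.29 e on O8 at the reactant end of the path beside -0.37 e on O8 at the transition state. For the sulfur, it sets -0.15 e on S7 at the reactant end of the path beside -0.02 e on S7 at the transition state.

How high is the climb, then? What follows is electronic energy at ωB97M-V/def2-TZVP on geometries from B3LYP-D3(BJ)/def2-SVP in the gas phase, with each barrier counted from the reactant at its lowest located minimum, wherever nothing else is named. In the calculation, keeping the structures of the saddle point and of the minima on both sides as B3LYP-D3(BJ)/def2-SVP gave them, the barrier in electronic energy above the reactant at its lowest located minimum in the gas phase is 38.5 kcal/mol at B3LYP-D3(BJ)/def2-SVP, 37.9 kcal/mol at B3LYP/6-31G(d), 37.7 kcal/mol at B3LYP-D3(BJ)/6-31G(d), 39.1 kcal/mol at PBE0-D3(BJ)/def2-SVP and 39.7 kcal/mol at ωB97M-V/def2-TZVP.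

What does a continuum around the molecule do to that barrier? As computed, the barrier, counted from the reactant at its lowest located minimum, moves by 0.9 kcal/mol on the way from the gas phase into the SMD (solvation model based on density) continuum model of acetonitrile, at B3LYP-D3(BJ)/def2-SVP, in electronic energy: the two values count as about the same.

And where does the step end? The path closes with a -14.4 kcal/mol reaction energy at ωB97M-V/def2-TZVP//B3LYP-D3(BJ)/def2-SVP in the gas phase, in electronic energy, between the reactant and the product, each at its lowest located minimum.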